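The reactant `C#[C:3][C:6](=O)[N:4]=[C:5]=N` carries an ethynyl group on the carbonyl carbon C6. The alkynyl carbon C3 is the atom of that group bonded to C6. The nitrogen N4 joins C6 to C5, the middle carbon of a cumulated unit that ends in an unsubstituted nitrogen bearing one hydrogen. In the product `[H]/N=[C:5](\[C:3]#C)[N:4]=[C:6]=O` the ethynyl group stands on C5, C6 is the carbon of an isocyanate group, and C5 is doubly bonded to the terminal nitrogen only. As drawn, C5-C3 forms and C6-C3 breaks. C6-N4 rises to a double bond, and N4-C5 drops to a single bond. The atoms C3, C6, N4 and C5 make up the ring of four atoms at the transition state, so the ethynyl group passes from one neighbour of N4 to the other.

From the structures alone, the forecaster reasoned that the pi system of the alkynyl carbon could interact with both termini at once. It reasoned that this should stabilise the bridging arrangement beyond what an alkyl group would offer. The forecaster thought that C5 would be readily attacked and that N4 could carry negative charge during the attack. The forecaster judged that the isocyanate forming at C6 should compensate the departure of C3, and it expected an energy release that would bring the barrier down. The forecaster assumed that a ring this small would nevertheless be costly, and its barrier estimate was expected to reflect both effects. The forecaster pictured the alkynyl carbon reaching for C5, so it expected bond formation to set in while the old bond should still be largely intact. The transition state was expected to sit midway between the two ends, and the path should run as a single continuous stage.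

Two conventions come before the numbers: bond orders are Wiberg bond orders in the IAO basis, and what follows is electronic energy at B3LYP-D3(BJ)/def2-SVP in the gas phase wherever nothing else is named, with each barrier counted from the minimum at the reactant end of the path.

The path is followed from the reactant end, with attention on the two bonds that C3 shares with C6 and C5. At the start of the bond changes the points to look at are the separation of C3 from C5 and the state of the old bond. 1% into the stretch of the path in which the bonds change, the electronic energy at B3LYP-D3(BJ)/def2-SVP in the gas phase stands at 18.4 kcal/mol above the minimum at the reactant end of the path; C5-C3 is 2.23 Å long (bond order 0.05), C6-C3 is 1.51 Å long (0.96).

The next place to look is the middle of the stretch, where C3 stands between its two partners. 50% into that stretch the energy stands at 47.1 kcal/mol; C5-C3 is 1.80 Å long (bond order 0.54), C6-C3 is 1.77 Å long (0.54). As for the location of the saddle point, the blind forecast that the transition state would be central holds: judged by how far the bond changes have come, the transition state is central.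

Now the sequence of the two bonds at C3. The forecast that C5-C3 would change before C6-C3 along the path stays open: the calculation does not settle it. The forecast that the path would run in one stage holds: the path runs in one stage.

What remains is the height of the climb. The top of the path corresponds to a 47.2 kcal/mol barrier in electronic energy above the minimum at the reactant end of the path at B3LYP-D3(BJ)/def2-SVP in the gas phase. A single-point refinement on the same geometries yields a 48.5 kcal/mol barrier in electronic energy above the minimum at the reactant end of the path at ωB97M-V/def2-TZVP//B3LYP-D3(BJ)/def2-SVP in the gas phase. On the height, the blind forecast of 31.0 kcal/mol for the barrier in electronic energy above the minimum at the reactant end of the path at B3LYP-D3(BJ)/def2-SVP in the gas phase came out 16.2 kcal/mol too low.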